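Let us put the step on the board: `C[C:5]1=[N+:4]([O-:9])CCC1.C[C:3](C(F)(F)F)=[CH2:7]>>C[C@@:5]12CCC[N:4]1[O:9][C@@:3](C)(C(F)(F)F)[CH2:7]2`. Start with the ring on the left. It has five atoms, and C5 sits in it carrying a methyl group and a double bond to N4. N4 bears the positive charge and the negatively charged oxygen O9. On the alkene we have a methylene end, C7, with only hydrogens on it, and an inner carbon, C3, that holds a methyl group and a trifluoromethyl group. So neither C5 nor C3 carries a hydrogen.

As drawn, from left to right, this step is a 1,3-dipolar cycloaddition of a nitrone to an alkene.

Reading across to the product, we see C5-C7 form and O9-C3 form. These two new bonds close a second ring of five atoms: C5, C7, C3, O9 and N4. C5-N4 drops to a single bond, and C7-C3 drops to a single bond as well. The product is bicyclic, with N4 and C5 standing in both rings, and C5 and C3 each end up with four neighbours other than hydrogen.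

Now, how high should this step climb? The forecaster reasoned that these two fully substituted carbons would make a demanding pairing. It thought the barrier should sit somewhat above that of a plain monosubstituted alkene. It reasoned that the trifluoromethyl group would pull electron density from the alkene and keep the barrier from rising further.

And where should the step end? The forecaster expected the change of a carbon-carbon pi bond and the nitrone pi system into two sigma bonds to be strongly downhill. It reasoned that the new bicyclic frame and the two fully substituted ring carbons would trim that gain.

Time to bring in energies. What follows is electronic energy at ωB97M-V/def2-TZVP on geometries from B3LYP-D3(BJ)/def2-SVP in the gas phase, with each barrier counted from the separated molecules, wherever nothing else is named.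

The saddle point stands at a barrier that comes to 13.6 kcal/mol in electronic energy above the separated molecules at ωB97M-V/def2-TZVP//B3LYP-D3(BJ)/def2-SVP in the gas phase. The blind forecast of 18.5 kcal/mol for the barrier in electronic energy above the separated molecules at ωB97M-V/def2-TZVP//B3LYP-D3(BJ)/def2-SVP in the gas phase came out 4.9 kcal/mol too high.

Now we hold the structures fixed and let the method vary. On the geometries optimised at B3LYP-D3(BJ)/def2-SVP, the saddle point's and those of the minima on both sides, the barrier in electronic energy above the separated molecules in the gas phase comes to 7.8 kcal/mol at B3LYP-D3(BJ)/def2-SVP, 8.1 kcal/mol at B3LYP-D3(BJ)/6-31G(d), 6.8 kcal/mol at PBE0-D3(BJ)/def2-SVP, 9.6 kcal/mol at ωB97X-D/def2-SVP and 13.6 kcal/mol at ωB97M-V/def2-TZVP.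

Two comparisons go on the board beside that row. Set against B3LYP-D3(BJ)/def2-SVP, B3LYP-D3(BJ)/6-31G(d)//B3LYP-D3(BJ)/def2-SVP moves the barrier, counted from the separated molecules, by 0.3 kcal/mol: the two values count as about the same; both barriers are in electronic energy in the gas phase. Set against B3LYP-D3(BJ)/def2-SVP, ωB97X-D/def2-SVP//B3LYP-D3(BJ)/def2-SVP raises the barrier, counted from the separated molecules, by 1.8 kcal/mol; both barriers are in electronic energy in the gas phase.

Last among the variations come the continuum media. Going from the gas phase to a conductor-like polarizable continuum model of toluene at B3LYP-D3(BJ)/def2-SVP, in electronic energy, raises the barrier, counted from the separated molecules, by 1.4 kcal/mol. With the other model of that same medium, going from the gas phase to the SMD (solvation model based on density) continuum model of toluene at B3LYP-D3(BJ)/def2-SVP, in electronic energy, raises the barrier, counted from the separated molecules, by 1.9 kcal/mol. Now we turn to the second medium: going from the gas phase to a conductor-like polarizable continuum model of acetonitrile at B3LYP-D3(BJ)/def2-SVP, in electronic energy, raises the barrier, counted from the separated molecules, by 2.6 kcal/mol. Its companion model completes the set: going from the gas phase to the SMD (solvation model based on density) continuum model of acetonitrile at B3LYP-D3(BJ)/def2-SVP, in electronic energy, raises the barrier, counted from the separated molecules, by 2.0 kcal/mol.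

Where does the step lead?

The step ends with a reaction energy of -15.7 kcal/mol in electronic energy between the minima at the two ends of the path at B3LYP-D3(BJ)/def2-SVP in the gas phase. It also shows a reaction energy of -23.5 kcal/mol in electronic energy between the minima at the two ends of the path at ωB97M-V/def2-TZVP//B3LYP-D3(BJ)/def2-SVP in the gas phase. The calculation adds a reaction energy of -32.0 kcal/mol in electronic energy between the separate, relaxed molecules of the two sides at ωB97M-V/def2-TZVP//B3LYP-D3(BJ)/def2-SVP in the gas phase. The blind forecast of -26.0 kcal/mol for the reaction energy in electronic energy between the separate, relaxed molecules of the two sides at ωB97M-V/def2-TZVP//B3LYP-D3(BJ)/def2-SVP in the gas phase came out 6.0 kcal/mol too high.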